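Notes to self on the methane addition. What the forecaster could see: the drawn structures, the list of bonds that change, the level and the medium. What it could not see: any energy, any length, any bond order from the calculation. The whole reaction as drawn is `C=[C:3]=[CH:4][C-:2]=[NH2+:5].[CH4:7]>>C=[CH:3]/[CH:4]=[C:2](/[NH2:5])[CH3:7]`. To fix the names, partner A is `C=[C:3]=[CH:4][C-:2]=[NH2+:5]`, which bears C2, C3, C4 and N5, and partner B is `[CH4:7]`, which bears C7 and H7.

Reading the drawing only. C2 carries the formal negative charge and N5 the formal positive one. C7-C2 forms, C3-H7 forms, and C7-H7 breaks. The product is `C=[CH:3]/[CH:4]=[C:2](\[CH3:7])[NH2:5]`, with the methyl group and the amino group both on C2.

Now the forecast, kept brief. The forecaster pictured C2 as the end that would attack C7, and it pictured C3 as the atom that would accept H7. The forecaster reasoned that the bond of methane to hydrogen is strong and nonpolar, so it thought that both new bonds would have to be made in one cyclic arrangement. It expected a costly climb, since C3 should be a poor base once the charge is spread out. The forecaster argued that the methyl carbon would offer nothing to an attacking carbon. The forecaster also thought that the spreading of charge would help the reactant and should be lost as C2 pyramidalises, a mistaken picture of C2, which becomes a trigonal planar alkene carbon in the drawn product. On geometry, C7-H7 was expected to be clearly stretched at the saddle point. The forecaster assumed that carbon-carbon bonding would trail the motion of the hydrogen, so C7-C2 should still be long there. From those two stretches the forecaster concluded that the saddle point would lie midway on the path.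

On to the calculation, geometry before energy. According to the calculation, the path has a single stage. The optimised saddle point has a C7-C2 distance of 2.40 Å at the transition state, against a C7-C2 distance of 1.50 Å at the product end of the path. For this carbon-carbon contact, the blind forecast of 2.20 Å for C7-C2 at the transition state is 0.20 Å shorter than the calculated value. The bond of methane that is given up starts with a C7-H7 distance of 1.10 Å at the reactant end of the path and reaches a C7-H7 distance of 1.35 Å at the transition state. The forecast of 1.45 Å for C7-H7 is 0.10 Å longer than the calculated value and counts as a hit. The hydrogen sits between its two carbons: C3-H7 at the transition state, 1.37 Å, and C7-H7, 1.35 Å, are about the same.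

Next question: how far has each bond come? A convention is needed here: by bond order is meant the Wiberg bond order in the IAO basis, by charge the IAO charge, at B3LYP-D3(BJ)/def2-SVP. In these terms C7-C2 has made 27% of its change in bond order at the transition state, and C3-H7 has made 46% of its change in bond order. For the breaking bond, C7-H7 has made 49% of its change in bond order. The comparison of the two bonds to H7 reads simply: at the transition state, C7-H7 and C3-H7 are about equally far along. For the two forming bonds, at the transition state, C7-C2 is less advanced than C3-H7. As an overall figure, on average the three forming and breaking bonds stand at 41% of their change in bond order at the transition state. Regarding where the saddle point lies, the blind forecast that the transition state would be central holds: this is a central transition state.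

How much charge passes between the partners? In the computed charges, partner B has given up 0.05 e of charge at the transition state. On the orbital side, the gap from the HOMO of partner A to the LUMO of partner B at B3LYP-D3(BJ)/def2-SVP, 7.2 eV, is smaller than the gap from the HOMO of partner B to the LUMO of partner A at B3LYP-D3(BJ)/def2-SVP, 9.4 eV.

Then the energies. Convention to remember: energies are given in electronic energy at M06-2X/def2-TZVP//B3LYP-D3(BJ)/def2-SVP in the gas phase, unless something else is named, and a barrier is counted from the complex of the two partners. Where does the cost sit? Splitting the climb into parts, the electronic distortion energy of partner B at B3LYP-D3(BJ)/def2-SVP in the gas phase, 22.7 kcal/mol, is smaller than that of partner A, 34.4 kcal/mol. Set against these stands an electronic interaction energy of -17.5 kcal/mol between the two distorted partners at the transition state at B3LYP-D3(BJ)/def2-SVP in the gas phase. The end point of the path is reached with a reaction energy in electronic energy between the minima at the two ends of the path at M06-2X/def2-TZVP//B3LYP-D3(BJ)/def2-SVP in the gas phase that comes to -66.1 kcal/mol. For a cross-check with another functional I note a 51.8 kcal/mol barrier in electronic energy above the complex of the two partners at ωB97M-V/def2-TZVP//B3LYP-D3(BJ)/def2-SVP in the gas phase. The number to keep for this step is a 50.1 kcal/mol barrier in electronic energy above the complex of the two partners at M06-2X/def2-TZVP//B3LYP-D3(BJ)/def2-SVP in the gas phase. On the height of the climb, the blind forecast of 45.0 kcal/mol for the barrier in electronic energy above the complex of the two partners at M06-2X/def2-TZVP//B3LYP-D3(BJ)/def2-SVP in the gas phase lies 5.1 kcal/mol under the calculated value.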